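`C[N:2]=[N+:6]=[N-:1].C1CC[C:8](=[CH2:9])C1`

How high is the barrier when this azide adds to this alkene, and where on the path does the transition state lie?

Let us begin with the ring of five atoms in which the bonds change: N2, N6 and N1 from the azide, C8 and C9 from the alkene. Here is the reaction as drawn: `C[N:2]=[N+:6]=[N-:1].C1CC[C:8](=[CH2:9])C1>>C[N:2]1[N:6]=[N:1][CH2:9][C:8]12CCCC2`. As drawn, from left to right, this step is a 1,3-dipolar cycloaddition of an azide to an alkene.

Take the two molecules one at a time. In the azide, `C[N:2]=[N+:6]=[N-:1]`, the three nitrogens stand in a chain: N2 carries the methyl group, N6 in the middle carries a formal positive charge, and N1 at the end carries a formal negative charge. In the alkene, `[CH2:9]=[C:8]1CCCC1`, C8 belongs to the carbon ring and C9 is the methylene end of the double bond.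

Now read off what must change. Two bonds form, N2-C8 and N1-C9, and these close a new ring that holds N2, N6, N1, C9 and C8. C8 then stands in both rings, the new one and the carbon ring it started in. C8-C9 drops to a single bond, and so does N2-N6. N6-N1 is drawn double on both sides of the arrow, and the methyl group stays on N2.

A word on conventions: unless something else is named, barriers are counted from the complex of the two partners and given in electronic energy, in the gas phase, at B3LYP-D3(BJ)/def2-SVP. For the bonds, by bond order is meant the Wiberg bond order in the IAO basis, by charge the IAO charge.

With those settled, keep your eye on N2-C8 and N1-C9 along the path, the two bonds that the new ring needs. Where does the transition state lie? 42% of the stretch of the path in which the bonds change lies before the transition state. At that spot, look at N2-C8 and N1-C9: 42% of the way along the stretch of the path in which the bonds change, the electronic energy at B3LYP-D3(BJ)/def2-SVP in the gas phase lies 21.2 kcal/mol above the complex of the two partners; N2-C8 measures 2.23 Å (bond order 0.29), N1-C9 measures 2.06 Å (0.41).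

How high is that barrier? The calculation gives a barrier of 21.2 kcal/mol in electronic energy above the complex of the two partners at B3LYP-D3(BJ)/def2-SVP in the gas phase. Beside it stands a barrier of 25.9 kcal/mol in electronic energy above the complex of the two partners at ωB97M-V/def2-TZVP//B3LYP-D3(BJ)/def2-SVP in the gas phase.

How far have the two forming bonds come at the transition state? Early or late is judged here by the bond orders: on average the two forming bonds have come 36% of their way at the transition state (early under 40%, late over 60%), which makes it early; the place on the way, in per cent of the stretch, is a second measure. The path runs in one stage.

And what do N2-C8 and N1-C9 measure once the saddle point lies behind us? 97% of the way along the stretch of the path in which the bonds change, the electronic energy at B3LYP-D3(BJ)/def2-SVP in the gas phase lies 10.3 kcal/mol below the complex of the two partners; N2-C8 measures 1.67 Å (bond order 0.85), N1-C9 measures 1.50 Å (0.98). The path goes on beyond the point at 97% of that stretch: the energy there is still 11.0 kcal/mol above the minimum at the product end of the path. For the whole step the calculation finds a reaction energy of -21.3 kcal/mol in electronic energy between the minima at the two ends of the path at B3LYP-D3(BJ)/def2-SVP in the gas phase.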